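How high is the barrier of this step? Turn to the drawing first, and read it atom by atom.

`[Pd+:4](<-[P:3](C(C)C)(C(C)C)C(C)C)([c:2]1cccnc1Oc1cc2c(cc1)n(cnc2=O)Cc1c(F)cc(F)cc1)<-[OH:6][B-:5](O)([c:1]1cccs1)O>>[Pd:4](<-[P:3](C(C)C)(C(C)C)C(C)C)([c:2]1c(Oc2ccc3c(c(=O)ncn3Cc3c(F)cc(cc3)F)c2)nccc1)([c:1]1cccs1)<-[OH:6][B:5](O)O`

What happens here is the transmetalation of an aryl boronate to palladium. You need shapes and energies for this walk, and they have one origin. Energies and geometries rest on OrbMol v2, a neural network potential. Now look at Pd4. A pyridine ring sits there, held through C2, and the carbon next to C2 carries an oxygen that leads on to a quinazolinone ring system with a difluorobenzyl group on nitrogen. Which phosphine holds the next site? The phosphine is triisopropylphosphine, bound through P3. O6 gives its electrons to Pd4, and B5 carries hydroxy groups, O6 among them, together with a thiophene ring through C1. Which group moves? C1 leaves B5 for Pd4. Only this step of the coupling was computed, starting from the bound boronate.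

The drawing leaves you questions about shape. Where does C1 stand before it moves? At the start C1 is bound to B5 and already reaches the fourth site on Pd4. How does the new bond develop? Pd4-C1 is 2.44 Å at the start, 2.10 Å in the transition structure and 2.04 Å at the end. And the old one? C1-B5 is 1.64 Å at the start and 2.04 Å in the transition structure. What happens to the link between boron and O6? B5-O6 is 1.54 Å at the start, 1.47 Å at the transition state and 1.40 Å at the end. Pd4-O6 is 2.13 Å at the start and 2.19 Å in the transition structure. Does the pyridine ring take part? Pd4-C2 stays at 1.98 Å throughout. What about the phosphine? At the saddle point Pd4-P3 comes to 2.35 Å; it is 2.28 Å at the start and 2.41 Å at the end. How are the atoms on Pd4 arranged along the way? At the transition state the four atoms on Pd4 pair off, C1 across from P3 and O6 across from C2.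

Now return to your first question. The scale is gas-phase electronic energy, from the starting minimum. The profile gives a 12.5 kcal/mol barrier. One initial conformer stands behind the barrier. Where does the step finish? The step ends 4.5 kcal/mol below its start. From that end, the profile gives 17.0 kcal/mol for the reverse step. The potential imitates ωB97M-V in def2-TZVPD.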